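The reactant `C/[N:8]=[CH:5]\[C:2](C)=[N:1]\C` is a chain of four reacting atoms, N8, C5, C2 and N1. Each nitrogen end carries a methyl group. C2 carries a further methyl group, and C5 carries a hydrogen. As drawn, N8 is doubly bonded to C5, C2 is doubly bonded to N1, and a single bond joins C5 to C2.

What must change to reach `C[n:8]1[n:1](C)[c:2](C)[cH:5]1`? The bond N1-N8 forms, so the chain becomes a ring of four atoms. C5-N8 drops to a single bond and C2-N1 drops to a single bond, while C2-C5 rises to a double bond. The two methylated nitrogen atoms end up as neighbours in the ring.

What would one expect from the structures alone? The forecaster reasoned that closing so small a ring should be costly. It reasoned that two carbon-nitrogen double bonds would be traded for a carbon-carbon double bond and a weak bond between two nitrogen atoms whose lone pairs would repel each other. The forecaster thought that the ends would have to twist, with the methyl groups on nitrogen turning past each other. The forecaster concluded that the product should lie above the reactant, so the transition state should come late and look like the product. The barrier was expected to exceed that of the parent hydrocarbon ring closure. The forecaster pictured no intermediate, and it expected bond making and electron reshuffling to go in one motion.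

Two conventions are needed for the walk along the path. For the energies, barriers are counted from the minimum at the reactant end of the path; unless something else is named they are given in electronic energy, in the gas phase, at B3LYP-D3(BJ)/def2-SVP. For the bonding, the charges are IAO charges and the bond orders are of Wiberg's kind, in the IAO basis.

Where do the two nitrogen ends stand at the start of the stretch? In the calculation, at 2% of the stretch of the path in which the bonds change the electronic energy at B3LYP-D3(BJ)/def2-SVP in the gas phase is 45.0 kcal/mol above the minimum at the reactant end of the path, with N1-N8 at 2.30 Å (bond order 0.14).

How high is the top? The path passes over a barrier in electronic energy above the minimum at the reactant end of the path at B3LYP-D3(BJ)/def2-SVP in the gas phase that comes to 64.8 kcal/mol. A second level, applied to the same geometries, yields a barrier in electronic energy above the minimum at the reactant end of the path at ωB97M-V/def2-TZVP//B3LYP-D3(BJ)/def2-SVP in the gas phase that comes to 65.9 kcal/mol. On the height, the blind forecast of 48.0 kcal/mol for the barrier in electronic energy above the minimum at the reactant end of the path at B3LYP-D3(BJ)/def2-SVP in the gas phase lies 16.8 kcal/mol under the calculated value.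

Where along the stretch is that top found? The transition state comes at 46% of the stretch of the path in which the bonds change. The blind forecast that the transition state would be late does not hold: judged by how far the bond changes have come, the transition state is central.

What does the nitrogen-nitrogen contact look like beyond the top? There, at 74% of the stretch of the path in which the bonds change the electronic energy at B3LYP-D3(BJ)/def2-SVP in the gas phase is 57.2 kcal/mol above the minimum at the reactant end of the path, with N1-N8 at 1.79 Å (bond order 0.83).

One question is left, the number of events on the way. The blind forecast that the path would run in one stage holds: the path runs in one stage.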